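What was there to go on? The forecaster could see the structures, the bonds that change, the level and the medium, and it could see no number of the calculation. The drawing in front of it was `c1coc(C[C:8](Cc2ncco2)=[O+:9][O-:3])n1>>c1coc(C[C:8]2(Cc3ncco3)[O:3][O:9]2)n1`.

As drawn, from left to right, this step is a closure of a carbonyl oxide to a dioxirane.

What does the drawing itself say? C8 carries two methylene groups, each leading to an oxazole ring, and a double bond to O9, which in turn bears O3. O9 is drawn with a positive charge and O3 with a negative one. C8-O3 forms in this step, and C8-O9 drops to a single bond. The product holds a three-membered ring of one carbon and two oxygens.

What might the step cost? The forecaster reasoned that the work would lie in bending the carbon-oxygen-oxygen angle, at the price of the delocalization of the open form. It thought that the methylene links would separate the oxazole rings from the reacting unit, so that the two side groups should act as plain alkyl groups. The forecaster argued that two such groups should raise the open form slightly (a mistake, since alkyl groups stabilise a carbonyl oxide) and should stabilise the ring carbon of the product, and that the barrier should sit a little below that of the unsubstituted parent.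

What should the top of the path look like? The forecaster pictured the angle partly closed there, with the forming bond close to its distance in the open form. The forecaster concluded that the transition state would be central, between the two ends of the path.

How high is the climb? The level is ωB97M-V/def2-TZVP//B3LYP-D3(BJ)/def2-SVP in the gas phase and the energies are given in electronic energy, unless something else is named; a barrier is counted from the minimum at the reactant end of the path. For this step the calculation gives a 21.0 kcal/mol barrier in electronic energy above the minimum at the reactant end of the path at ωB97M-V/def2-TZVP//B3LYP-D3(BJ)/def2-SVP in the gas phase. The blind forecast of 17.0 kcal/mol for the barrier in electronic energy above the minimum at the reactant end of the path at ωB97M-V/def2-TZVP//B3LYP-D3(BJ)/def2-SVP in the gas phase was 4.0 kcal/mol too low.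

And the balance of the whole step? The calculation finds a reaction energy of -22.9 kcal/mol in electronic energy between the minima at the two ends of the path at ωB97M-V/def2-TZVP//B3LYP-D3(BJ)/def2-SVP in the gas phase. The path has a single stage.

How long is the forming bond? The optimised structures have a C8-O3 distance of 1.39 Å at the product end of the path, set against a C8-O3 distance of 2.01 Å at the transition state. The forecast of 1.95 Å for C8-O3 was 0.06 Å too short, which counts as a hit.

Where does the charge sit along the way? Bond orders are Wiberg bond orders in the IAO basis and charges are IAO charges, at B3LYP-D3(BJ)/def2-SVP. The calculation sets a charge of 0.30 e on C8 at the reactant end of the path beside a charge of 0.43 e on C8 at the transition state. The matching pair for the terminal oxygen is a charge of -0.45 e on O3 at the reactant end of the path and a charge of -0.43 e on O3 at the transition state.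

How far have the bonds come? The optimised saddle point carries a bond order of 0.37 for C8-O3 beside a bond order of 1.35 for C8-O9. C8-O3 has made 10% of its change in bond order. The blind forecast that the transition state would be central does not hold: the transition state is early.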